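In `CO[C:2]1=[CH:4][CH:1]=[CH:5]C1.FC(F)C[CH:3]=[O:7]>>CO[C@@:2]12C[C@@H:5]([CH:1]=[CH:4]1)[C@H:3](CC(F)F)[O:7]2` two bonds have to be made, C5-C3 and C2-O7. No bond is broken outright. Instead, C4-C2 drops to a single bond, C5-C1 drops to a single bond, C3-O7 drops to a single bond, and C1-C4 rises to a double bond. C2 carries the methoxy group in the five-membered ring, and C3 is the carbonyl carbon of the aldehyde, which also bears the difluoroethyl chain. The ring methylene stays bonded to both C2 and C5.

The step drawn here, read from left to right, is a hetero-Diels-Alder reaction of a diene with a heterodienophile.

Where was the geometry found? The saddle point and the minima on both sides were optimised at B3LYP-D3(BJ)/def2-SVP. At that saddle point the reacting atoms form a ring of six atoms, and its shape is exo. Every other level below is a single point on those geometries.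

How high is this saddle point at the level of its own geometry? The setting, unless another is named: electronic energy, B3LYP-D3(BJ)/def2-SVP, the gas phase, with a barrier measured from the separated molecules. The saddle point has a barrier that comes to 9.9 kcal/mol above the separated molecules, in electronic energy at B3LYP-D3(BJ)/def2-SVP in the gas phase.

What do the other levels give for it? On those geometries, the level with the same basis set gives a barrier that comes to 7.5 kcal/mol above the separated molecules, in electronic energy at PBE0-D3(BJ)/def2-SVP//B3LYP-D3(BJ)/def2-SVP in the gas phase. Another functional then comes with two basis sets. With the one, the calculation yields a barrier that comes to 13.6 kcal/mol above the separated molecules, in electronic energy at M06-2X/6-311+G(d,p)//B3LYP-D3(BJ)/def2-SVP in the gas phase. With the other, the result on the same geometries is a barrier that comes to 15.4 kcal/mol above the separated molecules, in electronic energy at M06-2X/def2-TZVP//B3LYP-D3(BJ)/def2-SVP in the gas phase.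

Now the reaction energies: where does the product stand against the separated reactants at each of these four levels? The level of the geometry gives a -12.3 kcal/mol reaction energy between the separate, relaxed molecules of the two sides, in electronic energy at B3LYP-D3(BJ)/def2-SVP in the gas phase. On the same geometries, the level with the same basis set has a -20.4 kcal/mol reaction energy between the separate, relaxed molecules of the two sides, in electronic energy at PBE0-D3(BJ)/def2-SVP//B3LYP-D3(BJ)/def2-SVP in the gas phase. The next level brings a -15.5 kcal/mol reaction energy between the separate, relaxed molecules of the two sides, in electronic energy at M06-2X/6-311+G(d,p)//B3LYP-D3(BJ)/def2-SVP in the gas phase. The last one brings a -13.9 kcal/mol reaction energy between the separate, relaxed molecules of the two sides, in electronic energy at M06-2X/def2-TZVP//B3LYP-D3(BJ)/def2-SVP in the gas phase.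

How large is each shift of the barrier against the level of the geometry? Taken in the same order, from B3LYP-D3(BJ)/def2-SVP to PBE0-D3(BJ)/def2-SVP//B3LYP-D3(BJ)/def2-SVP the barrier, counted from the separated molecules, falls by 2.4 kcal/mol; both barriers are in electronic energy in the gas phase. Next, from B3LYP-D3(BJ)/def2-SVP to M06-2X/6-311+G(d,p)//B3LYP-D3(BJ)/def2-SVP the barrier, counted from the separated molecules, rises by 3.7 kcal/mol; both barriers are in electronic energy in the gas phase. Last, from B3LYP-D3(BJ)/def2-SVP to M06-2X/def2-TZVP//B3LYP-D3(BJ)/def2-SVP the barrier, counted from the separated molecules, rises by 5.5 kcal/mol; both barriers are in electronic energy in the gas phase.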